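`C[C:6](=O)[CH2:5]CC(O)[CH:7]=[O:3]`

Begin with the ring of four reacting atoms at the saddle point, C5, C6, O3 and C7, and with the reaction as drawn: `C[C:6](=O)[CH2:5]CC(O)[CH:7]=[O:3]>>C[C:6](=O)[O:3][CH:7]1C(O)C[CH2:5]1`. What changes in this step is this: a carbon-carbon bond forms, a carbon-oxygen bond forms, a carbon-carbon bond breaks and a carbon-oxygen double bond becomes a single bond; the class of this step holds steps that start from one molecule, taken from two public data sets and computed anew, that share one pattern of such changes with it. Of a structure only the changing bonds, and which of them have an atom in common, decide on membership; 10 non-hydrogen atoms is the largest member's size.

What do you start from? You have one open chain of six carbons with a carbonyl group near each end. At one end stands the aldehyde: C7 carries one hydrogen, its double bond to O3, and a neighbouring carbon that bears a hydroxyl group. Near the other end stands the ketone: C6 carries a methyl group, a doubly bonded oxygen of its own, and C5. And what is C5? It is a methylene carbon, joined to C6 on one side and on the other to a further methylene, which leads on to the hydroxyl-bearing carbon. Which bonds change between these labelled atoms? C5-C6 breaks. C5-C7 forms, C6-O3 forms, and C7-O3 drops to a single bond. What is new in the product? You now see a cyclobutane ring of four carbons, closed by C5-C7, and an ester group: C7 bears O3, and O3 links it to C6, the ester's carbonyl carbon with its methyl group.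

B3LYP-D3(BJ)/def2-SVP, gas phase, for energies, geometries and harmonic frequencies alike; in this class one molecule passes through the saddle point, and both barriers count from the minimum at the reactant end of the path. Vibrations keep half a quantum each even at absolute zero: the zero-point energy; its change on the way to the saddle point goes into the barrier. With zero-point energy the barrier of this step reads 74.8 kcal/mol, in electronic energy 75.5 kcal/mol: they differ by the correction, -0.7 kcal/mol. 118 steps counted for the class: a median correction of -2.3 kcal/mol, four in five between -3.8 kcal/mol and -1.5 kcal/mol; this step's correction lies over that range. For a further step of the class: its electronic barrier less 2.3 kcal/mol, margin 1.5 kcal/mol: enough in at least four of five counted steps. Tried on this step: 75.5 kcal/mol with 2.3 kcal/mol taken off comes to 73.2 kcal/mol; the calculation gives 74.8 kcal/mol: 1.6 kcal/mol off, outside the margin.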